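`C#[C:2][C:5](=O)[NH:6][C:7](N)=O`

What does the barrier of this step come to in two kinds of calculation, and what do I allow for on a next step of its kind?

Let us start with the drawing. An ethynyl group and a carbonyl oxygen sit on C5, and N6 bears one hydrogen between C5 and C7, which carries its own carbonyl oxygen and an amino group: `C#[C:2][C:5](=O)[NH:6][C:7](N)=O>>C#[C:2][C:7](N)=O.O=[C:5]=[NH:6]`. The steps of one class all share one pattern of changing bonds between the same elements; in this step a carbon-carbon bond forms, a carbon-carbon bond breaks, a carbon-nitrogen bond breaks and a carbon-nitrogen single bond becomes a double bond; the members are steps that start from one molecule, taken from two public data sets and computed anew. The sorting looks at the changing bonds and at which of them share an atom, at nothing beyond in the molecule; the members hold up to 10 non-hydrogen atoms.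

The reactant is one open chain: an amide at C5 whose nitrogen N6 is also a nitrogen of the urea unit at C7. The ethynyl group changes its carbon: the C5-C2 bond breaks and the new C7-C2 bond forms. In the same step the N6-C7 bond breaks and N6-C5 rises to a double bond. C2, C5, N6 and C7 are the reacting atoms, and at the saddle point they form a ring of four atoms. One chain becomes two molecules. Propiolamide is one of them, with C7 now bearing the ethynyl group through C2 in the place of N6; isocyanic acid is the other, where C5 now bears only its oxygen and N6.

On geometries from B3LYP-D3(BJ)/def2-SVP throughout: electronic energies in the gas phase, with barriers from the minimum at the reactant end of the path. -1.9 kcal/mol: by so much this step's barrier moves from M06-2X/def2-TZVP, 81.7 kcal/mol, to ωB97M-V/def2-TZVP, 79.8 kcal/mol. The 162 steps of its class computed alike show -0.3 kcal/mol in the median for that change, eight of ten between -1.4 kcal/mol and +1.0 kcal/mol: this step lies under the lower end of that span. A small median move, -0.3 kcal/mol: the allowance is what to mind; take the barrier at M06-2X/def2-TZVP of a next step computed alike and add the median of its class; the barrier at ωB97M-V/def2-TZVP should lie within 1.3 kcal/mol of that: eight of ten or more of the counted steps lay inside. With nothing added this step's barrier at M06-2X/def2-TZVP lies 1.9 kcal/mol from the one at ωB97M-V/def2-TZVP; the class's median brings it to 81.4 kcal/mol, which is 1.6 kcal/mol off: outside the allowance. This step is itself among the 162 steps counted.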